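`C[C:6]1=[C:3](C)[C@@H:7](C)[C:9]1=O`

C9-C7 is the one bond that has to be broken, and no bond has to be made between atoms that were apart, in the reaction as drawn: `C[C:6]1=[C:3](C)[C@@H:7](C)[C:9]1=O>>C[C:6](/[C:3](C)=[CH:7]/C)=[C:9]=O`. The step drawn here, read from left to right, is an electrocyclic ring opening of a cyclobutenone to a vinylketene.

The reactant `C[C:6]1=[C:3](C)[C@@H:7](C)[C:9]1=O` has a four-membered carbon ring, and its atoms run from C6 to C3, on to C7, on to C9 and back to C6. A double bond joins C6 and C3, and each of these two carbons carries one methyl group. C7 is the saturated ring carbon: it bears one methyl group and one hydrogen, and it is a stereocentre as drawn. C9 is the carbonyl carbon, double-bonded to the oxygen and singly bonded to C6 and to C7.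

C3-C7 rises to a double bond, C6-C3 drops to a single bond, and C9-C6 rises to a double bond. The oxygen stays on C9, and the three methyl groups and the hydrogen on C7 stay on the carbons that carry them in the reactant.

The product `C/[CH:7]=[C:3](\C)[C:6](C)=[C:9]=O` is an open chain and an isomer of the reactant. In it, C7 bears its methyl group and hydrogen at one end of a new double bond to C3, and the structure as drawn fixes the arrangement of groups about that bond. C9 now has two neighbours, C6 and the oxygen, each joined to it by a double bond.

On geometries from B3LYP-D3(BJ)/def2-SVP throughout: electronic energies in the gas phase, with barriers from the reactant at its lowest located minimum. The barrier of this step: 28.2 kcal/mol at B3LYP/def2-SVP; 27.7 kcal/mol at B3LYP-D3(BJ)/def2-SVP; the move, -0.5 kcal/mol. Eight of ten of the 578 steps of its class computed alike show a move between -1.3 kcal/mol and +0.1 kcal/mol, with a median of -0.5 kcal/mol: this step lies inside that span. The class's median move, -0.5 kcal/mol, is small: what counts on a next step of this class computed alike is the allowance: the barrier at B3LYP/def2-SVP with the median added came within 0.8 kcal/mol of the barrier at B3LYP-D3(BJ)/def2-SVP in eight of ten or more of these steps. Held against this step: the sum, 27.7 kcal/mol, lies 0.0 kcal/mol from the barrier at B3LYP-D3(BJ)/def2-SVP, 27.7 kcal/mol: inside the allowance.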